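I start with what the forecaster had in front of it. It saw the structures, the bonds that change, the level and the medium. It saw no number from the calculation. I write the step down as it saw it: `C[C:3](N[C:5](N)=[O:4])=[C:1](C)C>>C[C:3]12N[C:5]1(N)[O:4][C:1]2(C)C`.

Now I read the drawing. C3 carries one methyl group and a nitrogen. C1 carries two methyl groups. C3 and C1 share the double bond. The nitrogen on C3 also sits on C5. C5 carries an amino group and the double bond to O4. On the right-hand side, C5-C3 forms and C1-O4 forms. C3-C1 drops to a single bond. C5-O4 drops to a single bond. I count the rings. C3, the nitrogen and C5 make a three-membered ring. C3, C5, O4 and C1 make a four-membered ring. The two rings share the C5-C3 bond.

Now I go through the forecaster's reasoning. The forecaster judged this a closure of the worst kind. The forecaster reasoned that a four-centre pathway would be thermally forbidden. It argued that two small new rings and the lost conjugation of the nitrogen lone pair would make the step strongly uphill. It concluded that a strongly uphill step should place its transition state close to the product. The forecaster thought the two methyl groups would make C1 the nucleophilic end of the alkene, but it mistook the cause, which is the donor nitrogen on C3. It inferred that bonding C1 to oxygen would run against the natural polarization. It reasoned that the amino group should stabilise positive character at C5 and that C5 would still have to bond to the less nucleophilic end. The forecaster expected the shared nitrogen to force C5-C3 short. It expected C1-O4 to span the longer side of the four-membered ring. The forecaster inferred a figure for the barrier and a figure for each forming bond, and it expected a late transition state.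

I turn to the calculation. Before any energy, I need one convention: energies are given in electronic energy at ωB97M-V/def2-TZVP//B3LYP-D3(BJ)/def2-SVP in the gas phase, unless something else is named, and a barrier is counted from the minimum at the reactant end of the path.

How high is the climb? The calculation gives a barrier of 82.0 kcal/mol in electronic energy above the minimum at the reactant end of the path at ωB97M-V/def2-TZVP//B3LYP-D3(BJ)/def2-SVP in the gas phase. The blind forecast of 75.0 kcal/mol for the barrier in electronic energy above the minimum at the reactant end of the path at ωB97M-V/def2-TZVP//B3LYP-D3(BJ)/def2-SVP in the gas phase was 7.0 kcal/mol too low. The step closes with a reaction energy of 46.8 kcal/mol in electronic energy between the minima at the two ends of the path at ωB97M-V/def2-TZVP//B3LYP-D3(BJ)/def2-SVP in the gas phase. Does anything stop on the way? Along the path the bonds change in one stage. One mode carries the crossing, with a single imaginary frequency of 881i cm-1. In that mode, of the stretching of the two forming bonds in the imaginary mode, C5-C3 makes up 57%.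

I take the two forming bonds one at a time. The carbon-carbon contact comes up now. The optimised structure has C5-C3 measuring 1.67 Å at the transition state. The forecast of 1.80 Å for C5-C3 was 0.13 Å too long, which counts as a hit. The closed bond has C5-C3 measuring 1.47 Å at the product end of the path.

Now the carbon-oxygen contact. The calculation places C1-O4 measuring 2.04 Å at the transition state. The forecast of 2.00 Å for C1-O4 was 0.04 Å too short, which counts as a hit. The closed ring has C1-O4 measuring 1.48 Å at the product end of the path.

How far have the bonds come? I fix the terms here: the bond orders are of Wiberg's kind, in the IAO basis and the charges are IAO charges, at B3LYP-D3(BJ)/def2-SVP. The two new bonds stand at a bond order of 0.56 for C5-C3 at the transition state and a bond order of 0.35 for C1-O4. The two old double bonds stand at a bond order of 1.16 for C3-C1 and a bond order of 1.20 for C5-O4. I put that as progress: C5-C3 has made 61% of its change in bond order, and C1-O4 has made 39% of its change in bond order. The two forming bonds have made 50% of their change in bond order on average, with a synchronicity of 0.78 at the transition state. One question remains, the position of this point on the path. The blind forecast that the transition state would be late does not hold: this is a central transition state.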